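`[H]/N=[CH:2]/[C@@H:8](C)[O:7][C:6](=O)O`

The forecaster thought first of a four-membered ring of reacting atoms: C2, C8, O7 and C6. That much can be checked against the drawing. The reactant is `[H]/N=[CH:2]/[C@@H:8](C)[O:7][C:6](=O)O`, in which C8 carries a methyl group, the imine carbon C2 and the oxygen O7, and O7 in turn carries the carboxyl carbon C6. The products are `C[CH:8]=[O:7]` and `[H]/N=[CH:2]/[C:6](=O)O`. Between the two sides C6-C2 forms, C8-C2 breaks and C6-O7 breaks, and C8-O7 rises to a double bond.

The forecaster reasoned that a swap of two single bonds inside so small a ring should be costly. It reasoned that a sturdy carbon-carbon bond and a well-stabilised carbon-oxygen bond would both have to be given up before much came back from the new bonds. Some help was expected from the carboxyl carbon, which the forecaster pictured as ready to accept a new bond. The forecaster thought that C2 could take on some anionic character next to its nitrogen, and that the growing carbonyl group at C8 and O7 should help as well. Weighing these, it guessed a barrier in the range it thought usual for four-centre exchanges.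

For the geometry, the forecaster mistakenly argued that the ring would keep C6 and C2 near each other even in the reactant, which is in fact an open chain, and it inferred that the new bond should be fairly short at the transition state. The breaking C8-C2 bond was expected to be stretched a good deal beyond a normal single bond, with the aldehyde thought to be largely made. The forecaster assumed that energy would have to be put in overall and that the carbon-carbon bond would be considerably cleaved, and it concluded that the transition state should be late.

The RGD1 data set gives the saddle point and the energies: electronic energies at B3LYP-D3/TZVP in the gas phase, each side as the set optimised it, each molecule on its own. Ours, on the set's geometries, are the bond orders (Wiberg, IAO basis) and the IAO charges, at B3LYP-D3(BJ)/def2-SVP. The set assigned the saddle point to this reaction with a trained classifier, and it reports no path followed from it at a DFT level.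

The new carbon-carbon bond is the natural place to begin. The optimised saddle point has a C6-C2 distance of 1.97 Å at the transition state. On this forming bond, the forecast of 1.95 Å for C6-C2 was 0.02 Å too short, which counts as a hit. Its partner in the ring, the bond between the imine carbon and the aldehyde carbon, comes with a C8-C2 distance of 2.01 Å. The forecast of 2.10 Å for C8-C2 was 0.09 Å too long, which counts as a hit. The third bond of the exchange shows a C6-O7 distance of 1.84 Å.

The bond orders tell how much bonding is left or made in that one picture. The ring holds C6-C2 with a bond order of 0.39, C8-C2 with a bond order of 0.40 and C6-O7 with a bond order of 0.39. The bond that turns into the carbonyl group appears as C8-O7 with a bond order of 1.28.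

Now the energies. The calculation gives a reaction energy of 16.7 kcal/mol. For the back reaction there is a reverse barrier above the separate products that comes to 76.7 kcal/mol. In the forward direction the saddle point stands for a barrier above the reactant that comes to 93.4 kcal/mol. Against that number, the blind forecast of 85.0 kcal/mol for the barrier was 8.4 kcal/mol too low.

What remains is how far each bond has come. As shares of the change: C6-C2 stands at 41% of its change in bond order at the transition state, C8-C2 stands at 59% of its change in bond order, and C6-O7 stands at 63% of its change in bond order. Averaged, the three forming and breaking bonds have made 55% of their change in bond order on average. As to where the saddle point lies between the two sides, the blind forecast that the transition state would be late does not hold: the transition state is central.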